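`C/[CH:4]=[CH:2]/[CH:7]=[CH2:5].CC1(C)CC(C)(C)[C:9]1=[S:3]>>CC1(C)CC(C)(C)[C:9]12[C@H:4](C)[CH:2]=[CH:7][CH2:5][S:3]2`

`N#C/[CH:4]=[CH:2]/[CH:7]=[CH2:5].CC1(C)CC(C)(C)[C:9]1=[S:3]>>CC1(C)CC(C)(C)[C:9]12[C@H:4](C#N)[CH:2]=[CH:7][CH2:5][S:3]2`

The two reactions drawn here belong to one class: read from left to right, each is a hetero-Diels-Alder reaction of a diene with a thiocarbonyl compound.

One change between the two structures: the group on C4 is a methyl group in the methyl member and a cyano group in the cyano member. Everything else in the two drawings is alike. Each diene is an open chain of C4, C2, C7 and C5, with double bonds C4-C2 and C7-C5 joined by the single bond C2-C7, and C5 is a plain methylene end. The partner in both members is a cyclobutane thioketone: a four-membered carbon ring with a thiocarbonyl group, and two methyl groups on each of the two ring carbons flanking that group. Its thiocarbonyl carbon is C9 and its sulfur is S3. Two bonds form, C4-C9 and C5-S3. No bond breaks outright: C4-C2, C7-C5 and C9-S3 each drop to a single bond, and C2-C7 rises to a double bond. The changed group stands directly on C4, an atom that gains a bond. Each product is a spiro compound in which a six-membered ring holding one sulfur atom shares one carbon with the cyclobutane ring. In that new ring S3 stands between C9 and C5, the double bond lies at C2-C7, and C4, next to C9, carries the methyl or cyano group and is drawn with a defined configuration.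

The level B3LYP-D3(BJ)/def2-SVP and the gas phase apply to every barrier here; both members' barriers are counted from the separated molecules; a gap is called only where it is larger than 1.0 kcal/mol; each structure is optimised at B3LYP-D3(BJ)/def2-SVP, and the harmonic frequencies are computed on it at the same level; the free energies are for 298.15 K, each molecule taken as an ideal gas at 1 atm; the free energy, unlike the electronic energy, counts that two separate molecules give up free motion to reach one saddle point.

In electronic energy the calculation gives 17.4 kcal/mol for the methyl member and 12.8 kcal/mol for the cyano member: the cyano member has the lower barrier, by 4.6 kcal/mol.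

The methyl member's barrier stands at 33.8 kcal/mol and the cyano member's at 28.3 kcal/mol in free energy, a gap of 5.5 kcal/mol with the cyano member as the lower.

From electronic energy to free energy the methyl member's barrier moves by +16.4 kcal/mol and the cyano member's by +15.5 kcal/mol; with its sign, as the cyano member's barrier less the methyl member's, the gap reads -4.6 kcal/mol and then -5.5 kcal/mol: a move of 0.9 kcal/mol.

With 80 pairs of 107 reactions of this class counted, a single barrier moves by a median of 14.8 kcal/mol, the gap of a pair by a median of 0.2 kcal/mol, signs left aside; eight of ten gaps stay within 0.6 kcal/mol; of the 57 pairs whose gap is called in electronic energy, the order in free energy is the same in 54, the reverse in none and too close to call in 3; the class's count takes in this pair too.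

Should a further pair of this class come up, the gap in free energy is usually found within 0.6 kcal/mol of the gap in electronic energy; the barriers themselves move at least twice as far: 14.8 kcal/mol in the median against 0.2 kcal/mol; how true the harmonic treatment is lies outside these numbers.

Here the gap moves by 0.9 kcal/mol, which is beyond the allowance of 0.6 kcal/mol; the cyano member has the lower barrier in electronic energy and in free energy alike: the order holds.

How often such an estimate holds was counted on some computed cases of the class; for further cases it may hold less often.

B3LYP-D3(BJ)/def2-SVP puts the electronic barriers too low: on the same geometries ωB97M-V/def2-TZVP gives 23.4 kcal/mol for the methyl member and 19.8 kcal/mol for the cyano member.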